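I read the groups off the drawing first: `C/[CH:2]=[CH:9]/[CH2:4][CH2:3]/[CH:7]=[CH:5]/c1ccccc1Cl>>C[C@H:2]([CH:9]=[CH2:4])[C@@H:5](c1ccccc1Cl)[CH:7]=[CH2:3]`. C2 carries a methyl group and is double-bonded to C9. C5 carries the chlorophenyl ring and is double-bonded to C7. C4 and C3 are the two methylene carbons between the alkenes, and a single bond joins them. In the product, C2 holds the methyl group and C5 holds the ring. C2 and C5 are now bonded to each other, and each bears a vinyl group.

Now I commit to the bonds. C2-C5 forms. C4-C3 breaks. C9-C4 rises to a double bond, and so does C3-C7. C2-C9 drops to a single bond, and so does C7-C5. At the transition state the reacting atoms form a ring of six, in the boat shape.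

The step drawn here, read from left to right, is a Cope rearrangement.

From the structures one would expect this step to cost energy. The forecaster reasoned that two internal double bonds would give way to two terminal ones. It argued that each lost alkene substitution would cost a little. It thought that the aryl ring would lose its conjugation as well. It concluded that the step should be clearly uphill. The forecaster assumed that the boat shape would raise the barrier. It thought that the methyl and aryl groups should lower it somewhat. It reasoned that the uphill balance would push the barrier higher.

I want a real number now. One saddle point can be quoted as several numbers, and I fix the convention first. What follows is electronic energy at ωB97M-V/def2-TZVP on geometries from B3LYP-D3(BJ)/def2-SVP in the gas phase, with each barrier counted from the reactant at its lowest located minimum, wherever nothing else is named.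

I start from the bare electronic energy, and the calculation gives a barrier that comes to 46.8 kcal/mol in electronic energy above the reactant at its lowest located minimum at ωB97M-V/def2-TZVP//B3LYP-D3(BJ)/def2-SVP in the gas phase. As for the height of the saddle point, the blind forecast of 40.0 kcal/mol for the barrier in electronic energy above the reactant at its lowest located minimum at ωB97M-V/def2-TZVP//B3LYP-D3(BJ)/def2-SVP in the gas phase proved 6.8 kcal/mol too low.

Next I go through the other kinds of energy, one at a time. Zero-point energy is the vibrational energy that a molecule keeps even in its lowest state. With that term included, I get a barrier that comes to 45.1 kcal/mol in electronic energy with zero-point energy above the reactant at its lowest located minimum at ωB97M-V/def2-TZVP//B3LYP-D3(BJ)/def2-SVP in the gas phase. Enthalpy is my next stop, and there I find a barrier that comes to 44.7 kcal/mol in enthalpy above the reactant at its lowest located minimum at ωB97M-V/def2-TZVP//B3LYP-D3(BJ)/def2-SVP in the gas phase. Then I take the harmonic free energy and write down a barrier that comes to 46.9 kcal/mol in free energy (harmonic, 1 atm) above the reactant at its lowest located minimum at ωB97M-V/def2-TZVP//B3LYP-D3(BJ)/def2-SVP in the gas phase. I treat the low modes after Grimme and arrive at a barrier that comes to 46.1 kcal/mol in free energy (low modes after Grimme, 1 atm) above the reactant at its lowest located minimum at ωB97M-V/def2-TZVP//B3LYP-D3(BJ)/def2-SVP in the gas phase. I change the standard state on the harmonic treatment and note a barrier that comes to 46.9 kcal/mol in free energy (harmonic, 1 M) above the reactant at its lowest located minimum at ωB97M-V/def2-TZVP//B3LYP-D3(BJ)/def2-SVP in the gas phase. I change it on the Grimme treatment too and note a barrier that comes to 46.1 kcal/mol in free energy (low modes after Grimme, 1 M) above the reactant at its lowest located minimum at ωB97M-V/def2-TZVP//B3LYP-D3(BJ)/def2-SVP in the gas phase.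

That settles the climb. I turn to where the step leads.

I write down a reaction energy that comes to 7.2 kcal/mol in electronic energy between the minima at the two ends of the path at B3LYP-D3(BJ)/def2-SVP in the gas phase. I add a reaction energy that comes to 5.1 kcal/mol in electronic energy between the minima at the two ends of the path at ωB97M-V/def2-TZVP//B3LYP-D3(BJ)/def2-SVP in the gas phase. I close with a reaction energy that comes to 5.3 kcal/mol in electronic energy between the reactant and the product, each at its lowest located minimum at ωB97M-V/def2-TZVP//B3LYP-D3(BJ)/def2-SVP in the gas phase. The blind forecast of 9.0 kcal/mol for the reaction energy in electronic energy between the reactant and the product, each at its lowest located minimum at ωB97M-V/def2-TZVP//B3LYP-D3(BJ)/def2-SVP in the gas phase proved 3.7 kcal/mol too high.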